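The reaction as drawn is `[C@H]1([C@](CO)([CH:3]=[CH2:6])O[C@H]([C@@H]1O)n1ccc(c2c1ncnc2N)=O)O.C1([C:8]#[N+:9][O-:5])CCCCC1>>C(O)[C@]1(O[C@@H](n2ccc(=O)c3c(ncnc32)N)[C@H](O)[C@@H]1O)[C@H:3]1[O:5][N:9]=[C:8](C2CCCCC2)[CH2:6]1`. In kind, the step is a cycloaddition of a nitrile oxide to a terminal alkene.

On the left, the substrate carries a vinyl group made of C3 and C6, with C6 as the terminal methylene. C3 is attached to a sugar ring carbon that also bears a hydroxymethyl group and the ring oxygen. A fused nitrogen heterocycle with an amino group sits on the sugar and stays as drawn on both sides. In the cyclohexyl nitrile oxide, C8 bears the cyclohexyl ring and is triply bonded to N9, which carries a formal positive charge, while O5 carries a formal negative charge. On the right, C6-C8 and C3-O5 are new bonds, and C6-C3 drops to a single bond. C3, C6, C8, N9 and O5 make up the new ring of the product, where C8 and N9 are joined by a double bond.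

The forecaster was shown the structures, the bonds that change, the method and the questions, but no number. The forecaster reasoned that C6 was exposed and that the carbon end of the dipole was the main site of bonding, so C6-C8 should be the shorter forming bond at the transition state. The forecaster judged that the quaternary centre next to C3 would keep C3-O5 the longer one. It expected both lengths to belong to an early transition state. The forecaster assumed that the vinyl group was not activated and that the cyclohexyl group on C8 would have only a small effect. It reasoned that the barrier should begin close to that of ordinary alkyl nitrile oxides with simple alkenes. The forecaster argued that the sugar hydroxyl groups or the amino group could bind the nitrile oxide oxygen in the reactants. It expected part of that binding to be gone at the transition state, which should put the barrier somewhat above the ordinary value.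

Both energies and geometries were obtained with OrbMol v2, a neural network potential. The potential approximates ωB97M-V/def2-TZVPD. A small network taught on related steps at the potential's target DFT level corrected geometries and energies alike. The zero is the complex of both partners, with gas-phase electronic energy. Overall, this step carries a -38.0 kcal/mol reaction energy, from the first minimum to the last. Climbing to the saddle point costs the reactants a barrier of 22.6 kcal/mol. The blind forecast of 15.0 kcal/mol for the barrier lies 7.6 kcal/mol under the calculated value. Just one starting conformer and arrangement of the partners was followed.

GFN2-xTB supplied the Wiberg bond orders and the charges. The forming ring shows C6-C8 with a bond order of 0.29 at the saddle point and C3-O5 with a bond order of 0.19. The vinyl group and the nitrile oxide unit contribute C6-C3 with a bond order of 1.66, C8-N9 with a bond order of 2.10 and N9-O5 with a bond order of 1.34.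

The finished ring has C6-C8 of length 1.51 Å in the path's last minimum and C3-O5 at 1.44 Å at the path's product end. For the carbon-carbon contact, the calculation locates C6-C8 at 2.12 Å at the transition state. The forecast of 2.20 Å for C6-C8 is 0.08 Å longer than the calculated value. The oxygen side of the ring has a C3-O5 separation of 2.29 Å at the transition state, and the forecast of 2.40 Å for C3-O5 is 0.11 Å longer than the calculated value. The drawing leaves out a hydrogen bond from a hydroxyl hydrogen to O5, present at all three points.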